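I have one drawing to work from: `CCC/[N:7]=[CH:4]/[C:8](C(=O)OC)=[N+:1]=[N-:2]>>CCC[n:7]1[cH:4][c:8](C(=O)OC)[n:1][n:2]1`.

The forecaster thought of an open chain that would seal itself. It reasoned that the lone pair on N7 would attack N2 at the end of the diazo group. The step drawn here, read from left to right, is a ring closure of an alpha-diazoimine to a 1,2,3-triazole.

I read the atoms off before I go on. N7 carries the propyl group and a double bond to C4. C4 is joined to C8. C8 carries the ester group and the diazo unit, whose nitrogens are N1 and then N2. One bond forms, N7-N2, and it closes a five-membered ring of N7, C4, C8, N1 and N2. No bond breaks.

Now the reasoning toward the numbers. The forecaster judged this closure to be intrinsically easy. It expected the ring to be much more stable than the open chain. It expected the ester group on C8 to raise the barrier slightly. It expected the propyl group on N7 to lower the barrier slightly. The forecaster reasoned that the barrier should include the cost of rotating about C4-C8 into the closing geometry. It guessed one value for that barrier, counted from the most stable open form.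

Next comes the new bond. The forecaster pictured N7-N2 at the transition state roughly midway between the contact in the folded chain and the final ring bond. It guessed one value for that length too. The forecaster concluded that the transition state would be central and neither very early nor product-like, in spite of the large energy release.

I write that down and turn to the calculation.

The height comes first. Barriers are counted from the reactant at its lowest located minimum; unless something else is named they are given in electronic energy, in the gas phase, at ωB97M-V/def2-TZVP//B3LYP-D3(BJ)/def2-SVP. The calculation gives a barrier in electronic energy above the reactant at its lowest located minimum at ωB97M-V/def2-TZVP//B3LYP-D3(BJ)/def2-SVP in the gas phase that comes to 9.4 kcal/mol. The blind forecast of 18.0 kcal/mol for the barrier in electronic energy above the reactant at its lowest located minimum at ωB97M-V/def2-TZVP//B3LYP-D3(BJ)/def2-SVP in the gas phase lies 8.6 kcal/mol over the calculated value.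

For the whole step I note a reaction energy of -22.4 kcal/mol in electronic energy between the separate, relaxed molecules of the two sides at ωB97M-V/def2-TZVP//B3LYP-D3(BJ)/def2-SVP in the gas phase. I check the route between the two ends. The path has a single stage.

Now the geometry of the new bond. The finished ring has N7-N2 at 1.35 Å at the product end of the path. The optimised saddle point has N7-N2 at 2.27 Å at the transition state. The forecast of 2.05 Å for N7-N2 is 0.22 Å shorter than the calculated value.

I still need the electrons. Bond orders are Wiberg bond orders in the IAO basis and charges are IAO charges, at B3LYP-D3(BJ)/def2-SVP. I take the two ends of the new bond in turn. The imine end shows -0.30 e on N7 at the reactant end of the path beside -0.25 e on N7 at the transition state. The diazo end shows -0.04 e on N2 at the reactant end of the path beside -0.02 e on N2 at the transition state.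

Then the bonds of the ring at the saddle point. The new bond has an N7-N2 bond order of 0.31. Along the chain I read a C4-C8 bond order of 1.14 and an N7-C4 bond order of 1.78. At the diazo end I read an N1-N2 bond order of 2.25. N7-N2 stands at 22% of its change in bond order. The blind forecast that the transition state would be central does not hold: the transition state is early.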